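`C[C@H:2]([OH:5])[C@H:8](C)[OH:1]`

Start from the drawing: the reacting carbons C2 and C8 are neighbours, and each carries one methyl group, one hydrogen and one hydroxyl group. The step as drawn is `C[C@H:2]([OH:5])[C@H:8](C)[OH:1]>>C[C@@H:2]([OH:1])[C@@H:8](C)[OH:5]`. A class here gathers steps in which the same bonds change; in this step two carbon-oxygen bonds form and two carbon-oxygen bonds break; its fellow members are steps that start from one molecule, from two public data sets, recomputed here. In the steps of one class the same bonds change and the same ones share an atom; the members have at most 9 non-hydrogen atoms.

The reactant is a butanediol, a chain of four carbons with its two hydroxyl groups on the inner carbons, C2 and C8. Both of these carbons are stereocentres. O5 is the hydroxyl oxygen on C2, and O1 is the hydroxyl oxygen on C8. Each oxygen bears one hydrogen, and no formal charge is drawn anywhere. Neither drawn molecule contains a ring. Now the changes. C2-O5 breaks and C8-O1 breaks. C8-O5 forms and C2-O1 forms. The four bonds on that list run round C2, O5, C8 and O1 in a closed loop, and at the saddle point the reacting atoms form a ring of four atoms. The product is again a butanediol, now with O1 on C2 and O5 on C8, and the drawn configuration is inverted at both of these carbons. It is the mirror image of the reactant.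

One level throughout, B3LYP-D3(BJ)/def2-SVP, geometries and harmonic frequencies included; 298.15 K, an ideal gas at 1 atm; in this class one molecule passes through the saddle point; each barrier is taken from the minimum at the reactant end of the path. A free energy of activation holds more than the electronic barrier: the changes in zero-point energy and thermal enthalpy, and the entropy change times minus the temperature. A correction of -3.1 kcal/mol leads from this step's barrier of 85.8 kcal/mol in electronic energy to 82.7 kcal/mol in free energy. Counted over 127 of the class's steps, the correction has a median of -3.5 kcal/mol; the middle four fifths reach from -4.9 kcal/mol to -2.6 kcal/mol; the step told here lies inside that range. The rule to carry over: electronic barrier less 3.5 kcal/mol gives the barrier in free energy, within 1.4 kcal/mol for at least four in five counted steps. Tried on this step: 85.8 kcal/mol with 3.5 kcal/mol taken off comes to 82.3 kcal/mol; the calculation gives 82.7 kcal/mol: 0.4 kcal/mol off, inside the margin.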